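Groups first, on this drawing: `N#C[C:9]1=[C:1](C#N)[C@@H:3]2[CH2:11][CH2:4][C@H:8]1[CH:6]=[C:10]2c1ncco1>>N#C[c:9]1[c:1](C#N)[cH:3][c:10](-c2ncco2)[cH:6][cH:8]1.[CH2:11]=[CH2:4]`. In the reactant, C1 and C9 are joined by a double bond, and each of them carries a cyano group. C10 carries the oxazole ring, attached through the ring carbon that lies between its oxygen and its nitrogen. C10 is double-bonded to C6, which carries one hydrogen and no other group. C3 and C8 are the two bridgeheads, each with one hydrogen. Three bridges run between them: the C1 and C9 pair with the cyano groups, the C10 and C6 pair with the oxazole ring, and the methylene pair C11 and C4, which carries no substituent. C3 is bonded to C1, C10 and C11, and C8 is bonded to C9, C6 and C4. So the oxazole-bearing C10 stands next to C3, and each bridgehead also touches one cyano-bearing carbon.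

Now the other side of the arrow. One molecule goes in and two come out: `N#C[c:9]1[cH:8][cH:6][c:10](-c2ncco2)[cH:3][c:1]1C#N` and `[CH2:11]=[CH2:4]`. C3-C11 and C8-C4 break, and no new bond forms between atoms that were apart. C4-C11 rises to a double bond, and that pair leaves as ethene. The carbons left behind make up a six-membered ring, with the two cyano groups on neighbouring ring carbons and the oxazole ring across from C9. C3 and C8 keep their hydrogens, so no bond to hydrogen is touched anywhere in this step. How high is the climb to get there?

Energies are electronic, at B3LYP-D3(BJ)/def2-SVP; the barrier is counted from the minimum at the reactant end of the path; each number in a solvent rests on single points at the gas-phase geometries and is set against the gas phase; 0.5 kcal/mol or less counts as about the same. For this loss of ethene, the calculation finds a barrier of 31.0 kcal/mol in the gas phase. The conductor-like model lowers the barrier by 0.8 kcal/mol in acetonitrile and lowers it by 0.4 kcal/mol in toluene: the second counts as about the same as in the gas phase. SMD lowers the barrier by 0.1 kcal/mol in acetonitrile and raises it by 0.5 kcal/mol in toluene: both count as about the same as in the gas phase. The two continuum models part most for toluene: SMD gives a barrier 0.9 kcal/mol higher than the conductor-like model. By charge is meant the IAO charge. The labelled atoms as drawn are the ring carbons C1, C3, C6, C8, C9 and C10 and the methylene carbons C4 and C11: C3-C11 and C8-C4 break, C4-C11 rises to a double bond, C3-C1, C3-C10, C9-C8 and C8-C6 gain double-bond character, and C1-C9 and C6-C10, double as drawn, become bonds of the product ring. Signs aside, the labelled atoms bear about as much charge at the transition state as at the reactant end of the path. Of every 100 steps computed alike whose labelled atoms bear about as much charge, signs aside, at the transition state, acetonitrile in the conductor-like model lowers the barrier in 46, leaves it about the same in 36 and raises it in 18: this step is one of the 46 with the lower barrier; in SMD acetonitrile leaves this step's barrier about the same.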